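`COC(=O)[C:2](/[CH:4]=[CH:6]/c1cccc(C#N)c1)=[N+:8]=[N-:3]`

At the reactant end of the path stands a methyl ester in which C2, the carbon next to the carbonyl group, carries both a diazo unit and a vinyl chain. In the diazo unit, C2 is doubly bonded to the central nitrogen N8, which bears the formal positive charge, and N8 is doubly bonded to the terminal nitrogen N3, which bears the formal negative charge. The vinyl chain runs from C2 through C4 to C6, with a double bond between C4 and C6. C6 carries one hydrogen and a phenyl ring with a cyano group in the meta position. The step is drawn as `COC(=O)[C:2](/[CH:4]=[CH:6]/c1cccc(C#N)c1)=[N+:8]=[N-:3]>>COC(=O)[C:2]1=[CH:4][C@H:6](c2cccc(C#N)c2)[N:3]=[N:8]1`. As drawn, from left to right, this step is a 1,5-electrocyclisation of a vinyldiazo compound to a 3H-pyrazole.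

The two sides can now be read against each other. No atom leaves and no hydrogen moves, so the two sides are isomers. The product is a five-membered ring with two nitrogen atoms next to each other, and it carries no formal charges. Its ring runs through C2, C4, C6, N3 and N8 and back to C2. C6-N3 is the new bond that closes this ring. C4-C2 rises to a double bond, and C6-C4 and C2-N8 each drop to a single bond. The link between N3 and N8 is drawn as a double bond on both sides. C6 becomes a stereocentre in the ring, still bearing its hydrogen and its aryl group. The ester group stays on C2, and the cyano group stays on the phenyl ring.

Several questions are open. How high does the energy stand at the top of the path? Where on the stretch in which the bonds change does the transition state lie? How long is C6-N3 at selected points, and what bond order does it carry there? In how many stages do the bonds change?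

Energies are given in electronic energy at B3LYP-D3(BJ)/def2-SVP in the gas phase, unless something else is named, and a barrier is counted from the minimum at the reactant end of the path. Throughout, the bond orders are of Wiberg's kind, in the IAO basis. The distance to watch lies between C6 and N3, the two ends of the chain that closes. 1% into the stretch of the path in which the bonds change, the electronic energy at B3LYP-D3(BJ)/def2-SVP in the gas phase stands at 19.7 kcal/mol above the minimum at the reactant end of the path; C6-N3 is 2.61 Å long (bond order 0.11).

The next place to look is the top of the path. The transition state lies at 44% of the stretch of the path in which the bonds change, and judged by how far the bond changes have come, the transition state is central. The climb to this saddle point amounts to a 28.2 kcal/mol barrier in electronic energy above the minimum at the reactant end of the path at B3LYP-D3(BJ)/def2-SVP in the gas phase. Beside it stands a 28.3 kcal/mol barrier in electronic energy above the minimum at the reactant end of the path at ωB97M-V/def2-TZVP//B3LYP-D3(BJ)/def2-SVP in the gas phase.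

At which place does the new bond reach the midpoint of its change? C6-N3 reaches half of its change at 51% of the stretch of the path in which the bonds change. And in how many stages do the bonds change? Along the path the bonds change in one stage.

The eye then returns to the gap between C6 and N3. 50% into the stretch of the path in which the bonds change, the electronic energy at B3LYP-D3(BJ)/def2-SVP in the gas phase stands at 27.9 kcal/mol above the minimum at the reactant end of the path; C6-N3 is 2.09 Å long (bond order 0.50). At 50% of that stretch the path is not yet at its end: the energy there lies 19.6 kcal/mol above the minimum at the product end of the path. The calculation gives a reaction energy of 8.3 kcal/mol in electronic energy between the minima at the two ends of the path at B3LYP-D3(BJ)/def2-SVP in the gas phase. This step's reaction energy is better taken from ωB97M-V/def2-TZVP, which on the same geometries gives -1.7 kcal/mol.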